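`[F-:3].C[S@@+:1](Cc1ccc(F)cc1)[CH3:2]`

Sulfur S1 carries a formal positive charge and three carbon groups: the methyl carbon C2, a second methyl group, and a benzyl group whose ring bears a fluorine atom para to the benzylic carbon. Its partner is a free fluoride ion, F3, with a formal negative charge. The step as drawn is `[F-:3].C[S@@+:1](Cc1ccc(F)cc1)[CH3:2]>>[F:3][CH3:2].C[S:1]Cc1ccc(F)cc1`. As drawn, from left to right, this step is a bimolecular nucleophilic substitution at an onium salt by an anion. One bond forms, F3-C2, and one bond breaks, C2-S1. The two products, `CF` and the sulfide `CSCc1ccc(F)cc1`, are both neutral.

From these structures the forecaster reasoned that fluoride would find an open path to C2. It reasoned that the polar medium would stabilise the free anion and make shedding that solvation costly. The forecaster argued that attraction between anion and cation would lower the barrier relative to a displacement between neutral partners. The forecaster thought the neutral sulfide a good leaving group because the positive charge on sulfur would be relieved. The forecaster expected a strong carbon-fluorine bond to replace a weak carbon-sulfur bond to a positively charged sulfur. It expected the change from an ion pair to two neutral molecules to release energy. The forecaster reasoned that a continuum would not repay all the solvation lost by free fluoride.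

Unless something else is named, barriers are counted from the separated molecules and given in electronic energy, in a conductor-like polarizable continuum model of acetonitrile, at ωB97M-V/def2-TZVP//B3LYP-D3(BJ)/ma-def2-SVP (with p functions on hydrogen); the geometries were optimised in that medium too. Reaching the saddle point takes a barrier of 11.0 kcal/mol in electronic energy above the separated molecules at ωB97M-V/def2-TZVP//B3LYP-D3(BJ)/ma-def2-SVP (with p functions on hydrogen) in a conductor-like polarizable continuum model of acetonitrile. The blind forecast of 14.0 kcal/mol for the barrier in electronic energy above the separated molecules at ωB97M-V/def2-TZVP//B3LYP-D3(BJ)/ma-def2-SVP (with p functions on hydrogen) in a conductor-like polarizable continuum model of acetonitrile came out 3.0 kcal/mol too high.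

The same saddle point carries other numbers when the kind of energy changes. Zero-point energy is the first term to enter, giving a barrier of 10.6 kcal/mol in electronic energy with zero-point energy above the separated molecules at ωB97M-V/def2-TZVP//B3LYP-D3(BJ)/ma-def2-SVP (with p functions on hydrogen) in a conductor-like polarizable continuum model of acetonitrile. The barrier, counted from the separated molecules, moves by 0.4 kcal/mol when electronic energy with zero-point energy takes the place of electronic energy at B3LYP-D3(BJ)/ma-def2-SVP (with p functions on hydrogen) in a conductor-like polarizable continuum model of acetonitrile: the two values count as about the same. Enthalpy comes next and yields a barrier of 10.4 kcal/mol in enthalpy above the separated molecules at ωB97M-V/def2-TZVP//B3LYP-D3(BJ)/ma-def2-SVP (with p functions on hydrogen) in a conductor-like polarizable continuum model of acetonitrile. The free energy of activation is the difference in Gibbs free energy between the transition state and the reactants at a given temperature and standard state. The harmonic treatment gives a barrier of 17.1 kcal/mol in free energy (harmonic, 1 atm) above the separated molecules at ωB97M-V/def2-TZVP//B3LYP-D3(BJ)/ma-def2-SVP (with p functions on hydrogen) in a conductor-like polarizable continuum model of acetonitrile. The barrier, counted from the separated molecules, rises by 6.1 kcal/mol when free energy (harmonic, 1 atm) takes the place of electronic energy at B3LYP-D3(BJ)/ma-def2-SVP (with p functions on hydrogen) in a conductor-like polarizable continuum model of acetonitrile. With the low modes after Grimme, the calculation has a barrier of 17.7 kcal/mol in free energy (low modes after Grimme, 1 atm) above the separated molecules at ωB97M-V/def2-TZVP//B3LYP-D3(BJ)/ma-def2-SVP (with p functions on hydrogen) in a conductor-like polarizable continuum model of acetonitrile. The standard state comes last, with a barrier of 15.2 kcal/mol in free energy (harmonic, 1 M) above the separated molecules at ωB97M-V/def2-TZVP//B3LYP-D3(BJ)/ma-def2-SVP (with p functions on hydrogen) in a conductor-like polarizable continuum model of acetonitrile and, for the low modes after Grimme, a barrier of 15.8 kcal/mol in free energy (low modes after Grimme, 1 M) above the separated molecules at ωB97M-V/def2-TZVP//B3LYP-D3(BJ)/ma-def2-SVP (with p functions on hydrogen) in a conductor-like polarizable continuum model of acetonitrile.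

Turning to the level of theory, one set of structures, the saddle point and the minima on both sides as optimised at B3LYP-D3(BJ)/ma-def2-SVP (with p functions on hydrogen), gives a barrier in electronic energy above the separated molecules in a conductor-like polarizable continuum model of acetonitrile of 14.3 kcal/mol at B3LYP-D3(BJ)/ma-def2-SVP (with p functions on hydrogen), 9.0 kcal/mol at B3LYP-D3(BJ)/def2-TZVP, 12.9 kcal/mol at M06-2X/def2-TZVP, 13.3 kcal/mol at ωB97X-D/def2-TZVP and 11.0 kcal/mol at ωB97M-V/def2-TZVP.

The step ends on a reaction energy that comes to -20.5 kcal/mol in electronic energy between the separate, relaxed molecules of the two sides at ωB97M-V/def2-TZVP//B3LYP-D3(BJ)/ma-def2-SVP (with p functions on hydrogen) in a conductor-like polarizable continuum model of acetonitrile. The blind forecast of -30.0 kcal/mol for the reaction energy in electronic energy between the separate, relaxed molecules of the two sides at ωB97M-V/def2-TZVP//B3LYP-D3(BJ)/ma-def2-SVP (with p functions on hydrogen) in a conductor-like polarizable continuum model of acetonitrile came out 9.5 kcal/mol too low. The path itself shows a reaction energy that comes to -17.6 kcal/mol in electronic energy between the minima at the two ends of the path at ωB97M-V/def2-TZVP//B3LYP-D3(BJ)/ma-def2-SVP (with p functions on hydrogen) in a conductor-like polarizable continuum model of acetonitrile. Next comes a reaction energy that comes to -10.5 kcal/mol in electronic energy between the minima at the two ends of the path at B3LYP-D3(BJ)/ma-def2-SVP (with p functions on hydrogen) in a conductor-like polarizable continuum model of acetonitrile.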